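The bonds at stake in `FC[C:8]#[CH:7].C[B:3](C)[Cl:6]>>C[B:3](C)/[C:8](CF)=[CH:7]\[Cl:6]` are three: C8-B3 and C7-Cl6 form, and B3-Cl6 breaks. The chlorine atom Cl6 starts on boron and ends on C7, the carbon that bears the hydrogen, while boron ends on C8, the carbon that carries the fluoromethyl group. The triple bond between C8 and C7 in the alkyne is a double bond in the product. The step drawn here, read from left to right, is a haloboration of an alkyne, boron and the halogen adding to one side over four centres.

The saddle point of this step and the minima on both sides were optimised at B3LYP-D3(BJ)/def2-SVP, and every other level here is a single point on those geometries. How high does the saddle point stand at that level? What does each single point give for the same structures, and what for the energy of the whole step? How far, and in which direction, does each barrier stand from the value at the geometry's own level? Unless something else is named, barriers are counted from the separated molecules and given in electronic energy, in the gas phase, at B3LYP-D3(BJ)/def2-SVP.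

The geometry's own level opens the account with a barrier that comes to 14.9 kcal/mol in electronic energy above the separated molecules at B3LYP-D3(BJ)/def2-SVP in the gas phase. Among the single points, taken one functional after another, the calculation gives a barrier that comes to 16.6 kcal/mol in electronic energy above the separated molecules at M06-2X/6-31G(d)//B3LYP-D3(BJ)/def2-SVP in the gas phase. A further functional brings a barrier that comes to 17.9 kcal/mol in electronic energy above the separated molecules at ωB97M-V/def2-TZVP//B3LYP-D3(BJ)/def2-SVP in the gas phase. The remaining three levels share one functional and carry three different basis sets. That series opens with a barrier that comes to 16.5 kcal/mol in electronic energy above the separated molecules at ωB97X-D/def2-SVP//B3LYP-D3(BJ)/def2-SVP in the gas phase. Its second member brings a barrier that comes to 18.9 kcal/mol in electronic energy above the separated molecules at ωB97X-D/6-311+G(d,p)//B3LYP-D3(BJ)/def2-SVP in the gas phase. Its third member brings a barrier that comes to 19.5 kcal/mol in electronic energy above the separated molecules at ωB97X-D/def2-TZVP//B3LYP-D3(BJ)/def2-SVP in the gas phase.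

The other end of the path poses its own question: how do the relaxed product and the relaxed reactants stand against each other? The geometry's own level assigns the step a reaction energy of -16.5 kcal/mol in electronic energy between the separate, relaxed molecules of the two sides at B3LYP-D3(BJ)/def2-SVP in the gas phase. The first single point assigns it a reaction energy of -16.4 kcal/mol in electronic energy between the separate, relaxed molecules of the two sides at M06-2X/6-31G(d)//B3LYP-D3(BJ)/def2-SVP in the gas phase. The second assigns it a reaction energy of -12.6 kcal/mol in electronic energy between the separate, relaxed molecules of the two sides at ωB97M-V/def2-TZVP//B3LYP-D3(BJ)/def2-SVP in the gas phase. The series with the shared functional opens with a reaction energy of -16.8 kcal/mol in electronic energy between the separate, relaxed molecules of the two sides at ωB97X-D/def2-SVP//B3LYP-D3(BJ)/def2-SVP in the gas phase. Its second member brings a reaction energy of -13.3 kcal/mol in electronic energy between the separate, relaxed molecules of the two sides at ωB97X-D/6-311+G(d,p)//B3LYP-D3(BJ)/def2-SVP in the gas phase. Its third member brings a reaction energy of -13.6 kcal/mol in electronic energy between the separate, relaxed molecules of the two sides at ωB97X-D/def2-TZVP//B3LYP-D3(BJ)/def2-SVP in the gas phase.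

Back at the saddle point, each single point can now be set beside the geometry's own level, in the order used so far. For the first single point, in electronic energy in the gas phase, the change from B3LYP-D3(BJ)/def2-SVP to M06-2X/6-31G(d)//B3LYP-D3(BJ)/def2-SVP raises the barrier, counted from the separated molecules, by 1.7 kcal/mol. For the second, in electronic energy in the gas phase, the change from B3LYP-D3(BJ)/def2-SVP to ωB97M-V/def2-TZVP//B3LYP-D3(BJ)/def2-SVP raises the barrier, counted from the separated molecules, by 3.0 kcal/mol. Within the series of three basis sets, in electronic energy in the gas phase, the change from B3LYP-D3(BJ)/def2-SVP to ωB97X-D/def2-SVP//B3LYP-D3(BJ)/def2-SVP raises the barrier, counted from the separated molecules, by 1.6 kcal/mol. For its second member, in electronic energy in the gas phase, the change from B3LYP-D3(BJ)/def2-SVP to ωB97X-D/6-311+G(d,p)//B3LYP-D3(BJ)/def2-SVP raises the barrier, counted from the separated molecules, by 4.0 kcal/mol. For its third member, in electronic energy in the gas phase, the change from B3LYP-D3(BJ)/def2-SVP to ωB97X-D/def2-TZVP//B3LYP-D3(BJ)/def2-SVP raises the barrier, counted from the separated molecules, by 4.6 kcal/mol.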